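`C[N+:1]([B-:9](F)(F)[CH2:5][C:8](c1ccoc1)=[CH2:6])=[CH2:3]`

One group is changed and nothing else: the group on C8 is 3-furyl in `C=C(C[B-](F)(F)[N+](=C)C)c1ccoc1` and 3-cyanophenyl in `C=C(C[B-](F)(F)[N+](=C)C)c1cccc(C#N)c1`. With labels, the 3-furyl reaction runs `C[N+:1]([B-:9](F)(F)[CH2:5][C:8](c1ccoc1)=[CH2:6])=[CH2:3]>>C[N:1]([B:9](F)F)[CH2:3][CH2:6][C:8](c1ccoc1)=[CH2:5]`. The 3-cyanophenyl reaction carries the same labels.

What can be read off the drawing? C3 is doubly bonded to N1, which bears a positive formal charge and a methyl group. B9 bears a negative formal charge and two fluorines, and it is joined to N1 and to C5. C5 is joined to C8, and C8 is doubly bonded to C6. In the step, C6-C3 forms and C5-B9 breaks. N1-C3 drops to a single bond, C6-C8 drops to a single bond, and C8-C5 rises to a double bond. C8 itself gains and loses no bond partner; it is joined directly to C6 and to C5, the atoms that do.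

Does a swap at that position reach the barrier at all? If it does, does either of the two bonds stand elsewhere at the transition state? And does the end of the step move with it?

These questions need a stated footing. What follows is electronic energy at ωB97M-V/def2-TZVP on geometries from B3LYP-D3(BJ)/def2-SVP in the gas phase, with each barrier counted from the reactant at its lowest located minimum, wherever nothing else is named. For the barrier itself, the calculation says that from the 3-cyanophenyl member to the 3-furyl member the barrier in electronic energy above the reactant at its lowest located minimum at ωB97M-V/def2-TZVP//B3LYP-D3(BJ)/def2-SVP in the gas phase goes down by 1.9 kcal/mol, from 18.0 kcal/mol to 16.1 kcal/mol.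

That is one number per member, and the saddle points still have to be inspected. At the saddle point of the 3-furyl member the reacting atoms form a ring of six atoms, a boat. At the saddle point of the 3-cyanophenyl member they form a ring of six atoms, a boat.

A measure is needed for what happens inside that ring. Bond orders are Wiberg bond orders in the IAO basis and charges are IAO charges, at B3LYP-D3(BJ)/def2-SVP. The question goes to C6-C3, the new bond, then to C5-B9, the bond that is lost, then to the charges on C6, C3, C5 and B9. Line up the two transition states and the two members are about the same in the share of its change in bond order that C6-C3 has made, the share of its change in bond order that C5-B9 has made, the charge on C6, the charge on C5, the charge on B9 and the charge on C3, all at the transition state.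

The end of the step remains. Each product has shed its formal charges, holds C6-C3 and carries the double bond between C8 and C5. For the two reaction energies, the calculation has it that the reaction energy in electronic energy between the reactant and the product, each at its lowest located minimum at ωB97M-V/def2-TZVP//B3LYP-D3(BJ)/def2-SVP in the gas phase for the 3-cyanophenyl member, -23.8 kcal/mol, and that for the 3-furyl member, -23.5 kcal/mol, are about the same.

A sceptic checks the energy method as well. Does the gap between the members stay in view with the energies of the geometry method? There, the barrier in electronic energy above the reactant at its lowest located minimum at B3LYP-D3(BJ)/def2-SVP in the gas phase for the 3-furyl member, 11.7 kcal/mol, is lower than that for the 3-cyanophenyl member, 13.6 kcal/mol.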